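`N[CH2:5][C:9](=O)[O:2][CH:8]=O`

What becomes of this molecule when it comes apart on its own, and how far is its barrier corrected once the kind of energy is changed?

Start from the drawing, where an amino group sits on the methylene carbon C5, and C5 stands next to the carbonyl carbon C9: `N[CH2:5][C:9](=O)[O:2][CH:8]=O>>N[CH2:5][CH:8]=O.O=[C:9]=[O:2]`. In this step, as in every member of its class, a carbon-carbon bond forms, a carbon-carbon bond breaks, a carbon-oxygen bond breaks and a carbon-oxygen single bond becomes a double bond; the members are steps that start from one molecule, all from two public data sets and recomputed here. The class takes in which changing bonds share an atom and leaves out all else in a structure; in size the members go up to 10 non-hydrogen atoms.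

Now the atoms one at a time. C5 bears two hydrogens and the amino group, and its remaining bond runs to C9. C9 carries a doubly bonded oxygen of its own and a single bond to O2. O2 is the bridging oxygen, with C9 on one side and C8 on the other. C8 is a formyl carbon, bearing one hydrogen and a doubly bonded oxygen, so two carbonyl groups flank O2.

C5-C9 breaks and C8-O2 breaks. C5-C8 forms, and C9-O2 rises to a double bond. At the saddle point C5, C9, O2 and C8 are the ring of four reacting atoms.

New in the products is a carbon-carbon bond in the aldehyde `N[CH2:5][CH:8]=O`, where C8 now bears C5, and a second double bond at C9, which now bears only its two oxygens, in carbon dioxide `O=C=O`.

One level throughout, B3LYP-D3(BJ)/def2-SVP, gas phase, geometries and harmonic frequencies included; in this class one molecule passes through the saddle point; each barrier is taken from the minimum at the reactant end of the path. To the electronic barrier is added the change in zero-point energy, the energy that a molecule's vibrations keep even at absolute zero. This step's barrier goes from 71.6 kcal/mol in electronic energy to 69.4 kcal/mol with zero-point energy: by -2.2 kcal/mol. 101 of this class's steps give a median correction of -3.2 kcal/mol; their middle four fifths span -4.4 kcal/mol to -2.2 kcal/mol; the step told here lies at the upper end of that range. An estimate for a further step of the class: its electronic barrier with 3.2 kcal/mol taken off, give or take 1.2 kcal/mol; at least four counted steps in five bear that out. Tried on this step: 71.6 kcal/mol with 3.2 kcal/mol taken off comes to 68.4 kcal/mol; the calculation gives 69.4 kcal/mol: 1.0 kcal/mol off, inside the margin.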